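Let us start with what is drawn on the board, `c1ccc(O[C@H:5]([CH:3]=[CH2:2])[O:6][C:9]#[N:1])cc1`. C5 carries two oxygens: the phenoxy oxygen and O6, and O6 in turn bears the cyano group made of C9 and N1. Next to C5 sits the vinyl group, C3 and the terminal methylene C2. In the product, `c1ccc(O/[CH:5]=[CH:3]/[CH2:2][N:1]=[C:9]=[O:6])cc1`, the nitrogen is attached to C2 and the phenoxy oxygen stands on an alkene carbon. Reading one drawing against the other, N1-C2 forms and O6-C5 breaks. C5-C3 and O6-C9 rise to double bonds, C3-C2 drops to a single bond, and C9-N1 drops from a triple to a double bond. At the transition state the reacting atoms form a ring of six atoms.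

What would one say about the energies from the drawings alone? The forecaster reasoned that the breaking carbon-oxygen bond is weak, and it reasoned that the intrinsic barrier should already be low. It expected positive charge to build on C5 as O6 leaves, and it expected the lone pair of the phenoxy oxygen to feed into that charge and bring the barrier down. For the reaction energy, the forecaster argued that the isocyanate should be the more stable of the two isomeric groups. It also expected the new double bond to profit from conjugation with the phenoxy oxygen.

Now we need a convention before we write any energy: barriers are counted from the reactant at its lowest located minimum; unless something else is named they are given in electronic energy, in the gas phase, at ωB97M-V/def2-TZVP//B3LYP-D3(BJ)/def2-SVP. For the saddle point the calculation finds a 12.8 kcal/mol barrier in electronic energy above the reactant at its lowest located minimum at ωB97M-V/def2-TZVP//B3LYP-D3(BJ)/def2-SVP in the gas phase. On the height of this barrier, the blind forecast of 17.0 kcal/mol for the barrier in electronic energy above the reactant at its lowest located minimum at ωB97M-V/def2-TZVP//B3LYP-D3(BJ)/def2-SVP in the gas phase was 4.2 kcal/mol too high. The blind forecast of -24.0 kcal/mol for the reaction energy in electronic energy between the separate, relaxed molecules of the two sides at ωB97M-V/def2-TZVP//B3LYP-D3(BJ)/def2-SVP in the gas phase was 0.4 kcal/mol too low, which counts as a hit.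

We go on through the kinds of energy, one at a time. With the vibrational ground level included we have a 12.0 kcal/mol barrier in electronic energy with zero-point energy above the reactant at its lowest located minimum at ωB97M-V/def2-TZVP//B3LYP-D3(BJ)/def2-SVP in the gas phase. The thermal terms bring us to an 11.7 kcal/mol barrier in enthalpy above the reactant at its lowest located minimum at ωB97M-V/def2-TZVP//B3LYP-D3(BJ)/def2-SVP in the gas phase. Then comes a 13.1 kcal/mol barrier in free energy (harmonic, 1 atm) above the reactant at its lowest located minimum at ωB97M-V/def2-TZVP//B3LYP-D3(BJ)/def2-SVP in the gas phase. Treating the low modes differently, we write a 12.6 kcal/mol barrier in free energy (low modes after Grimme, 1 atm) above the reactant at its lowest located minimum at ωB97M-V/def2-TZVP//B3LYP-D3(BJ)/def2-SVP in the gas phase. The standard state of a free energy for dissolved species is a fixed reference concentration in place of a fixed reference pressure. On that reference the computed value is a 12.6 kcal/mol barrier in free energy (low modes after Grimme, 1 M) above the reactant at its lowest located minimum at ωB97M-V/def2-TZVP//B3LYP-D3(BJ)/def2-SVP in the gas phase.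

What remains on our board is the level of theory: keeping the structures of the saddle point and of the minima on both sides as B3LYP-D3(BJ)/def2-SVP gave them, the barrier in electronic energy above the reactant at its lowest located minimum in the gas phase is 7.9 kcal/mol at B3LYP-D3(BJ)/def2-SVP, 16.4 kcal/mol at M06-2X/6-31G(d), 9.2 kcal/mol at PBE0-D3(BJ)/def2-TZVP and 12.8 kcal/mol at ωB97M-V/def2-TZVP. For the first alternative, set against B3LYP-D3(BJ)/def2-SVP, M06-2X/6-31G(d)//B3LYP-D3(BJ)/def2-SVP raises the barrier, counted from the reactant at its lowest located minimum, by 8.4 kcal/mol, both in electronic energy in the gas phase. For the other, set against B3LYP-D3(BJ)/def2-SVP, PBE0-D3(BJ)/def2-TZVP//B3LYP-D3(BJ)/def2-SVP raises the barrier, counted from the reactant at its lowest located minimum, by 1.2 kcal/mol, both in electronic energy in the gas phase.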